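The reactant `CC(=O)N(C)[C:4]([CH2:8][CH2:9][CH:2]=[CH2:5])=[CH2:3]` is a six-carbon chain with a double bond at each end. C4, an inner carbon of one double bond, carries a nitrogen, and that nitrogen bears a methyl group and an acetyl group. C3, the other carbon of this double bond, is a methylene end with no further group. C8 and C9 are methylene carbons that link C4 to C2, and C2 is a methine carbon double-bonded to the methylene end C5. The amide group on C4 is thus the only substituent on the six reacting atoms.

The reaction runs as `CC(=O)N(C)[C:4]([CH2:8][CH2:9][CH:2]=[CH2:5])=[CH2:3]>>CC(=O)N(C)[C:4](=[CH2:8])[CH2:3][CH2:5][CH:2]=[CH2:9]`. The new bond C5-C3 forms and C9-C8 breaks. C2-C9 rises to a double bond, C8-C4 rises to a double bond, and both C5-C2 and C4-C3 drop to a single bond. The product is drawn as the same structure as the reactant. These changes belong to both paths, and the reacting atoms form a ring of six atoms on each. One path goes through a chair, the other through a boat.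

The forecaster reasoned that the amide group would not discriminate strongly between the two shapes, since it would point outward in either case. The forecaster judged that the other reacting atoms would penalize neither arrangement. The forecaster concluded that the distinction would have to come from the electronics of the pericyclic ring itself. In the chair the two allyl fragments were expected to be staggered. In the boat the fragments should eclipse, and the central carbons C4 and C2 should meet in an unfavourable interaction. Eclipsing carbon-hydrogen bonds along the forming and breaking bonds should add to the penalty on the boat. The forecaster expected that the chair path would have the lower barrier, and it judged that the amide would not narrow the gap much.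

Unless something else is named, an energy here is an electronic energy at ωB97M-V/def2-TZVP on geometries from B3LYP-D3(BJ)/def2-SVP in the gas phase, and a barrier is counted from the reactant at its lowest located minimum. The barrier heights come first. The blind forecast that the chair path would have the lower barrier holds: the barrier in electronic energy above the reactant at its lowest located minimum at ωB97M-V/def2-TZVP//B3LYP-D3(BJ)/def2-SVP in the gas phase on the chair path, 39.9 kcal/mol, is lower than that on the boat path, 46.0 kcal/mol. The blind forecast of 6.0 kcal/mol for the gap by which the chair path would lie below the other, both barriers taken in electronic energy above the reactant at its lowest located minimum at ωB97M-V/def2-TZVP//B3LYP-D3(BJ)/def2-SVP in the gas phase, came out 0.1 kcal/mol too small, which counts as a hit. The chair path is favoured over the boat path, of the paths computed, and the barrier in electronic energy above the reactant at its lowest located minimum at ωB97M-V/def2-TZVP//B3LYP-D3(BJ)/def2-SVP in the gas phase of the chair path lies 6.1 kcal/mol below that of the boat path.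

The overall energy of the step comes next: the reaction energy in electronic energy between the separate, relaxed molecules of the two sides at ωB97M-V/def2-TZVP//B3LYP-D3(BJ)/def2-SVP in the gas phase on the boat path, 0.0 kcal/mol, and that on the chair path, 0.0 kcal/mol, are about the same.

What then differs at the two transition states? Bonds and charges can answer that. By bond order is meant the Wiberg bond order in the IAO basis, by charge the IAO charge, at B3LYP-D3(BJ)/def2-SVP. The transition state is central in both paths. Taking the bond that breaks and the bond that forms, at the chair transition state, C9-C8 and C5-C3 are about equally far along. Turning to the bond that breaks on each path, the share of its change in bond order that C9-C8 has made at the boat transition state, 57%, is larger than that at the chair transition state, 50%. The two paths are about the same in the share of its change in bond order that C5-C3 has made, the charge on C5, the charge on C9 and the charge on C8, all at the transition state. The methylene end that receives the new bond shows -0.27 e on C3 at the chair transition state, against -0.29 e on C3 at the boat transition state.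

Beside the barriers above stands a second pair: the barrier in electronic energy above the reactant at its lowest located minimum at B3LYP-D3(BJ)/def2-SVP in the gas phase on the chair path, 33.5 kcal/mol, is lower than that on the boat path, 39.6 kcal/mol.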